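`C/[CH:3]=[CH:1]/C(F)(F)F.O=[N+]([O-])c1ccc([C:4](=[O:9])[O:8][OH:5])cc1>>C[C@H:3]1[C@H:1](C(F)(F)F)[O:5]1.O=[N+]([O-])c1ccc([C:4]([OH:9])=[O:8])cc1`

`C/[CH:3]=[CH:1]/Br.O=[N+]([O-])c1ccc([C:4](=[O:9])[O:8][OH:5])cc1>>C[C@H:3]1[C@H:1](Br)[O:5]1.O=[N+]([O-])c1ccc([C:4]([OH:9])=[O:8])cc1`

The pair shown is made of two reactions of a single class: from left to right as drawn, an epoxidation of an alkene by a peracid (the Prilezhaev reaction) each time.

The trifluoromethyl member and the bromo member differ in one group, the one on C1: a trifluoromethyl group in the trifluoromethyl member, a bromo group in the bromo member. On the left-hand side of each reaction stand two molecules. One is an alkene, with a double bond between C3 and C1 and a methyl group on C3. The other is the peracid, a benzene ring with a nitro group opposite the carbonyl carbon C4; C4 has a double bond to O9 and a single bond to O8, and the chain runs on through O5 to H5. On the right-hand side stand an epoxide, a three-membered ring of C3, C1 and O5, and a nitrobenzoic acid, with the former H5 now on O9. The right-hand side has three bonds that the left-hand side lacks: C3-O5, C1-O5 and H5-O9. Two bonds are gone: O5-H5 and O5-O8. C3-C1 drops to a single bond, C4-O9 drops to a single bond, and O8-C4 rises to a double bond. The changed group sits directly on C1, an atom whose bonds change: on a carbon of the double bond on the left, on a ring carbon bonded to O5 on the right.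

The reaction energies compared are electronic ones, from the single level B3LYP-D3(BJ)/def2-SVP; the same structures, those optimised in the gas phase, are used in both media; either member's reaction energy is a difference between the separate, relaxed molecules of the two sides: right-hand side less left-hand side; which member has the lower, that is the more negative, reaction energy is said only for differences above 1.0 kcal/mol.

In the gas phase the trifluoromethyl member shows a reaction energy of -49.3 kcal/mol, the bromo member one of -51.1 kcal/mol; the bromo member's reaction energy is the lower of the two, by 1.8 kcal/mol.

In a conductor-like polarizable continuum model of acetonitrile the reaction energy of the trifluoromethyl member is -51.8 kcal/mol and that of the bromo member -53.9 kcal/mol; the two differ by 2.1 kcal/mol, with the bromo member the lower.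

On paper, the bromo member's reaction forwards and the trifluoromethyl member's backwards add up to an exchange, whose energy is the bromo member's reaction energy less the trifluoromethyl member's.

As the medium changes, the trifluoromethyl member's reaction energy shifts by -2.5 kcal/mol, the bromo member's by -2.8 kcal/mol; with its sign, the difference is -1.8 kcal/mol before and -2.1 kcal/mol after the change, 0.3 kcal/mol apart.

For this class the count runs over 570 pairs, which draw on 412 reactions: one reaction energy shifts by 2.7 kcal/mol and a pair's difference by 0.3 kcal/mol (median sizes); in eight pairs out of ten the difference changes by 0.8 kcal/mol at most; ranking is possible in the gas phase for 314 pairs: in the conductor-like model of acetonitrile the ranking comes out the same in 288, opposite in none, too close to call in 26; that count includes this pair.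

On a further pair from this class, the difference in the conductor-like model of acetonitrile can be put equal to the one in the gas phase, a rule that is off by 0.8 kcal/mol or less eight times out of ten; the ranking is kept in 288 of 314 ranked pairs; single reaction energies are shifted at least twice as much, 2.7 kcal/mol against 0.3 kcal/mol in the median; the accuracy of the continuum model is not what these counts test.

Held against that rule, this pair's difference changes by 0.3 kcal/mol, within the rule's 0.8 kcal/mol; the ranking is the same both times: the bromo member lies lower in the gas phase and in the conductor-like model of acetonitrile.

How often such an estimate holds was counted on some computed cases of the class; for further cases it may hold less often.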